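`CC(C)(C)/[CH:5]=[C:3](/[CH+][CH:9]=[CH2:4])C(F)(F)F`

Start with what sits around the reacting carbons in this cation. A tert-butyl group sits on C5, and a trifluoromethyl group sits on C3, right next to it. C4 is a bare methylene end, doubly bonded to C9, and the positive charge is drawn on the carbon between C9 and C3. The reaction as drawn is `CC(C)(C)/[CH:5]=[C:3](/[CH+][CH:9]=[CH2:4])C(F)(F)F>>CC(C)(C)[C@H:5]1[CH2:4][CH+:9]C=[C:3]1C(F)(F)F`.

The new bond C4-C5 joins the methylene end to the carbon that carries the tert-butyl group. C4-C9 drops to a single bond, and C3-C5 drops to a single bond. In the product, C3 has a double bond to the carbon that carried the charge, and the charge is drawn on C9. The product holds a five-membered ring.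

The step drawn here, read from left to right, is a 4 pi electrocyclic ring closure of a pentadienyl cation.

How high is the barrier to this closure? From which point on the energy profile is it counted, and what becomes of the figure under another method or in a solvent?

Energies are given in electronic energy at ωB97M-V/def2-TZVP//B3LYP-D3(BJ)/def2-SVP in the gas phase, unless something else is named, and a barrier is counted from the reactant at its lowest located minimum. For this closure, the calculation has a barrier in electronic energy above the reactant at its lowest located minimum at ωB97M-V/def2-TZVP//B3LYP-D3(BJ)/def2-SVP in the gas phase that comes to 7.9 kcal/mol.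

The path also has a minimum at its reactant end, and that minimum is a second starting point. Counted from there, the same saddle point has a barrier in electronic energy above the minimum at the reactant end of the path at ωB97M-V/def2-TZVP//B3LYP-D3(BJ)/def2-SVP in the gas phase that comes to 3.8 kcal/mol.

Now the method. The structures stay as they are, and only the energy at each one is worked out again. The barrier in electronic energy above the reactant at its lowest located minimum in the gas phase, always with the saddle point and the minima on both sides as optimised at B3LYP-D3(BJ)/def2-SVP, comes to 10.1 kcal/mol at B3LYP-D3(BJ)/def2-SVP, 10.0 kcal/mol at B3LYP-D3(BJ)/6-31G(d), 8.5 kcal/mol at M06-2X/6-31G(d), 8.0 kcal/mol at PBE0-D3(BJ)/def2-TZVP and 7.9 kcal/mol at ωB97M-V/def2-TZVP.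

Each of these figures can be put beside the one from the method that supplied the geometries. Set against B3LYP-D3(BJ)/def2-SVP, B3LYP-D3(BJ)/6-31G(d)//B3LYP-D3(BJ)/def2-SVP moves the barrier, counted from the reactant at its lowest located minimum, by 0.1 kcal/mol, which counts as about the same, both in electronic energy in the gas phase. In the same comparison, set against B3LYP-D3(BJ)/def2-SVP, M06-2X/6-31G(d)//B3LYP-D3(BJ)/def2-SVP lowers the barrier, counted from the reactant at its lowest located minimum, by 1.6 kcal/mol, both in electronic energy in the gas phase, and set against B3LYP-D3(BJ)/def2-SVP, PBE0-D3(BJ)/def2-TZVP//B3LYP-D3(BJ)/def2-SVP lowers the barrier, counted from the reactant at its lowest located minimum, by 2.1 kcal/mol, both in electronic energy in the gas phase.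

Anyone planning this step has to choose a solvent. What does a solvent continuum do to the barrier? Take one solvent through two continuum models: going from the gas phase to a conductor-like polarizable continuum model of toluene at B3LYP-D3(BJ)/def2-SVP, in electronic energy, moves the barrier, counted from the reactant at its lowest located minimum, by 0.8 kcal/mol, which counts as about the same, and going from the gas phase to the SMD (solvation model based on density) continuum model of toluene at B3LYP-D3(BJ)/def2-SVP, in electronic energy, lowers the barrier, counted from the reactant at its lowest located minimum, by 1.2 kcal/mol. The second solvent gets the same treatment: going from the gas phase to a conductor-like polarizable continuum model of acetonitrile at B3LYP-D3(BJ)/def2-SVP, in electronic energy, lowers the barrier, counted from the reactant at its lowest located minimum, by 1.3 kcal/mol, and going from the gas phase to the SMD (solvation model based on density) continuum model of acetonitrile at B3LYP-D3(BJ)/def2-SVP, in electronic energy, lowers the barrier, counted from the reactant at its lowest located minimum, by 1.9 kcal/mol.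

That leaves the destination, the cation with the five-membered ring. The closure has a reaction energy in electronic energy between the minima at the two ends of the path at ωB97M-V/def2-TZVP//B3LYP-D3(BJ)/def2-SVP in the gas phase that comes to -20.6 kcal/mol. The step shows a reaction energy in electronic energy between the minima at the two ends of the path at B3LYP-D3(BJ)/def2-SVP in the gas phase that comes to -17.2 kcal/mol.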